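What happens to the bonds in `COc1ccccc1[N:3]=[N+:6]=[N-:5].C[C:2]#[C:1]Br>>COc1ccccc1-[n:3]1[n:6][n:5][c:1](Br)[c:2]1C`, and how high is the barrier?

Two bonds have to be made, N3-C2 and N5-C1, and none is broken outright. As drawn, from left to right, this step is a 1,3-dipolar cycloaddition of an azide to an alkyne. Let us read the two molecules as drawn, one at a time. The azide, `COc1ccccc1[N:3]=[N+:6]=[N-:5]`, has a benzene ring that carries two groups on neighbouring carbons: a methoxy group on one and the azide chain on the other. That chain is three nitrogens in a row. N3 is the nitrogen joined to the benzene ring, N6 stands in the middle with a formal positive charge, and N5 is the terminal nitrogen with a formal negative charge. The alkyne, `C[C:2]#[C:1]Br`, is a chain of three carbons with a bromine at one end. C1 bears the bromine, C2 bears the methyl group, and a triple bond joins these two carbons.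

Now look at how the ends pair up. The ends of the azide chain are N3 and N5, and the carbons of the triple bond are C2 and C1. N3 bonds to C2, the carbon with the methyl group, and N5 bonds to C1, the carbon with the bromine. The atoms of N3-N6 and N6-N5, drawn double in the azide, and of C2-C1, drawn triple in the alkyne, remain joined, and all three bonds lose bond order as they become aromatic. What is new in the product, `COc1ccccc1-n1nnc(Br)c1C`, is a five-membered triazole ring of three nitrogens and two carbons, closed by the two new bonds. The methoxy group and the benzene ring appear unchanged, and the bromine and the methyl group each keep their carbon.

B3LYP-D3(BJ)/def2-SVP for energies, geometries and harmonic frequencies alike, ideal gases at 298.15 K and 1 atm each; in this class two molecules meet at the saddle point, and barriers count from the separated molecules. From electronic to Gibbs free energy a barrier adds three changes: zero-point energy, thermal enthalpy, and entropy times minus the temperature. In electronic energy 15.5 kcal/mol, in free energy 27.6 kcal/mol: this reaction's correction comes to +12.1 kcal/mol. The entropy term alone comes to +11.8 kcal/mol: at the saddle point two molecules move as one unit, and free motion has turned into vibration. Four in five of 132 counted reactions of the class show a correction from +11.5 kcal/mol to +14.1 kcal/mol, median +12.4 kcal/mol; here it lies inside that range. What to try on a further reaction of the class: add 12.4 kcal/mol, allow a margin of 1.7 kcal/mol; at least four cases in five stayed inside that. For this reaction the sum is 27.9 kcal/mol, the computed barrier 27.6 kcal/mol: a gap of 0.3 kcal/mol, inside the margin.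

How often such an estimate holds was counted on some computed cases of the class; for further cases it may hold less often.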